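The question is how high the barrier of this step stands, and how that figure shifts with the kind of energy, the level and the medium.

In `Fc1cc(F)c[c:9]([C:5](=[O:8])[N-:4][Cl:3])c1>>Fc1cc(F)c[c:9]([N:4]=[C:5]=[O:8])c1.[Cl-:3]`, the carbonyl carbon C5 is bonded to O8, to N4 and to the ring atom C9. N4 carries the negative formal charge and the chlorine Cl3. Two fluorine atoms sit on the ring, each meta to C9. The step drawn here, read from left to right, is a Hofmann rearrangement of an N-haloamide anion to an isocyanate and a halide ion. As drawn, C9-N4 forms, C9-C5 and N4-Cl3 break in the same step, and C5-N4 rises to a double bond.

The forecaster judged chloride a decent leaving group whose charge the continuum should stabilise. The forecaster argued that the anionic nitrogen would need no further activation. The forecaster expected the two fluorine atoms to make the ring a poorer migrating group than a plain phenyl ring, which should raise the barrier. For the overall change, the forecaster expected a downhill step, with the strong double bonds of the isocyanate taking the place of a weak nitrogen-chlorine bond. The forecaster reasoned that the released chloride would be a very stable anion compared with the amide anion.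

To put figures on the step: barriers are counted from the reactant at its lowest located minimum; unless something else is named they are given in electronic energy, in a conductor-like polarizable continuum model of water, at ωB97M-V/def2-TZVP//B3LYP-D3(BJ)/ma-def2-SVP (with p functions on hydrogen); the geometries were optimised in that medium too. The calculation finds a 24.5 kcal/mol barrier in electronic energy above the reactant at its lowest located minimum at ωB97M-V/def2-TZVP//B3LYP-D3(BJ)/ma-def2-SVP (with p functions on hydrogen) in a conductor-like polarizable continuum model of water. The blind forecast of 24.0 kcal/mol for the barrier in electronic energy above the reactant at its lowest located minimum at ωB97M-V/def2-TZVP//B3LYP-D3(BJ)/ma-def2-SVP (with p functions on hydrogen) in a conductor-like polarizable continuum model of water came out 0.5 kcal/mol too low, which counts as a hit.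

The answer now moves through the kinds of energy. With zero-point energy included, the saddle point carries a 22.8 kcal/mol barrier in electronic energy with zero-point energy above the reactant at its lowest located minimum at ωB97M-V/def2-TZVP//B3LYP-D3(BJ)/ma-def2-SVP (with p functions on hydrogen) in a conductor-like polarizable continuum model of water. The enthalpy version is a 23.0 kcal/mol barrier in enthalpy above the reactant at its lowest located minimum at ωB97M-V/def2-TZVP//B3LYP-D3(BJ)/ma-def2-SVP (with p functions on hydrogen) in a conductor-like polarizable continuum model of water. The harmonic treatment of free energy yields a 22.7 kcal/mol barrier in free energy (harmonic, 1 atm) above the reactant at its lowest located minimum at ωB97M-V/def2-TZVP//B3LYP-D3(BJ)/ma-def2-SVP (with p functions on hydrogen) in a conductor-like polarizable continuum model of water.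

The treatment of low modes after Grimme gives each vibration an entropy between that of a harmonic oscillator and that of a free rotor, closer to the rotor the softer the vibration, and it leaves zero-point energy and enthalpy harmonic. With this treatment the step has a 22.5 kcal/mol barrier in free energy (low modes after Grimme, 1 atm) above the reactant at its lowest located minimum at ωB97M-V/def2-TZVP//B3LYP-D3(BJ)/ma-def2-SVP (with p functions on hydrogen) in a conductor-like polarizable continuum model of water. Turning to the other standard state, the harmonic treatment gives a 22.7 kcal/mol barrier in free energy (harmonic, 1 M) above the reactant at its lowest located minimum at ωB97M-V/def2-TZVP//B3LYP-D3(BJ)/ma-def2-SVP (with p functions on hydrogen) in a conductor-like polarizable continuum model of water. The low-mode treatment at that standard state gives a 22.5 kcal/mol barrier in free energy (low modes after Grimme, 1 M) above the reactant at its lowest located minimum at ωB97M-V/def2-TZVP//B3LYP-D3(BJ)/ma-def2-SVP (with p functions on hydrogen) in a conductor-like polarizable continuum model of water.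

The next thing to vary is the level, on unchanged geometries: the barrier in electronic energy above the reactant at its lowest located minimum in a conductor-like polarizable continuum model of water, always with the saddle point and the minima on both sides as optimised at B3LYP-D3(BJ)/ma-def2-SVP (with p functions on hydrogen), comes to 17.1 kcal/mol at B3LYP-D3(BJ)/ma-def2-SVP (with p functions on hydrogen), 18.9 kcal/mol at B3LYP-D3(BJ)/def2-TZVP, 25.1 kcal/mol at M06-2X/def2-TZVP and 24.5 kcal/mol at ωB97M-V/def2-TZVP.

The medium is varied last, again on fixed geometries. Starting with the first of three continua, going from the gas phase to a conductor-like polarizable continuum model of dichloromethane at B3LYP-D3(BJ)/ma-def2-SVP (with p functions on hydrogen), both on the geometries optimised in a conductor-like polarizable continuum model of water, in electronic energy, lowers the barrier, counted from the reactant at its lowest located minimum, by 6.5 kcal/mol. The second case is this: going from the gas phase to a conductor-like polarizable continuum model of acetonitrile at B3LYP-D3(BJ)/ma-def2-SVP (with p functions on hydrogen), both on the geometries optimised in a conductor-like polarizable continuum model of water, in electronic energy, lowers the barrier, counted from the reactant at its lowest located minimum, by 7.5 kcal/mol. The third case closes the series: going from the gas phase to a conductor-like polarizable continuum model of water at B3LYP-D3(BJ)/ma-def2-SVP (with p functions on hydrogen), both on the geometries optimised in a conductor-like polarizable continuum model of water, in electronic energy, lowers the barrier, counted from the reactant at its lowest located minimum, by 7.7 kcal/mol.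

What remains is where the step leads. The step has a reaction energy in electronic energy between the minima at the two ends of the path at ωB97M-V/def2-TZVP//B3LYP-D3(BJ)/ma-def2-SVP (with p functions on hydrogen) in a conductor-like polarizable continuum model of water that comes to -36.5 kcal/mol. The calculation adds a reaction energy in electronic energy between the minima at the two ends of the path at B3LYP-D3(BJ)/ma-def2-SVP (with p functions on hydrogen) in a conductor-like polarizable continuum model of water that comes to -44.6 kcal/mol. The step also shows a reaction energy in electronic energy between the separate, relaxed molecules of the two sides at ωB97M-V/def2-TZVP//B3LYP-D3(BJ)/ma-def2-SVP (with p functions on hydrogen) in a conductor-like polarizable continuum model of water that comes to -33.5 kcal/mol. The blind forecast of -35.0 kcal/mol for the reaction energy in electronic energy between the separate, relaxed molecules of the two sides at ωB97M-V/def2-TZVP//B3LYP-D3(BJ)/ma-def2-SVP (with p functions on hydrogen) in a conductor-like polarizable continuum model of water came out 1.5 kcal/mol too low, which counts as a hit.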